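Look at what is drawn. You have two three-nitrogen partners, `C/[N:5]=[N+:4](\C)[N-:7]c1cccc(F)c1` and `C/[N:5]=[N+:4](\C)[N-:7]C(=O)C(F)(F)F`, and both meet bromoacetylene, `[CH:9]#[C:1]Br`. What sits on the reacting atoms? N5 and N4 each carry a methyl group, N4 bears the formal positive charge, and N7 bears the formal negative one. On N7 sits the group that varies: 3-fluorophenyl in one member, trifluoroacetyl in the other. At the other end, bromine sits on C1 and hydrogen on C9. Now follow the atoms through the reaction: `C/[N:5]=[N+:4](\C)[N-:7]c1cccc(F)c1.Br[C:1]#[CH:9]>>C[N:5]1[N:4](C)[N:7](c2cccc(F)c2)[C:1](Br)=[CH:9]1`. Which bonds are new? N5-C9 forms and N7-C1 forms, and the product `CN1C=C(Br)N(c2cccc(F)c2)N1C` holds a ring of five atoms. The varied group stands directly on an atom that gains a bond.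

What would you expect from these structures alone? The forecaster reasoned that the three-nitrogen partner would supply the electrons. It expected the trifluoroacetyl carbonyl to pull the negative charge from N7 onto oxygen, and that pull would leave N7 a poorer nucleophile toward C1. The forecaster argued that this stabilisation would be lost when N7 bonds to C1. The forecaster judged that the 3-fluorophenyl ring would draw only mildly on N7. The forecaster concluded that the 3-fluorophenyl member would have the lower barrier and would lie below the other by a definite gap.

Now the energies: the level is ωB97M-V/def2-TZVP//B3LYP-D3(BJ)/def2-SVP in the gas phase and the energies are given in electronic energy, unless something else is named; a barrier is counted from the separated molecules. The blind forecast that the 3-fluorophenyl member would have the lower barrier does not hold: the barrier in electronic energy above the separated molecules at ωB97M-V/def2-TZVP//B3LYP-D3(BJ)/def2-SVP in the gas phase for the trifluoroacetyl member, 13.6 kcal/mol, is lower than that for the 3-fluorophenyl member, 15.2 kcal/mol. On the size of the gap, the blind forecast of 4.0 kcal/mol for the gap by which the 3-fluorophenyl member would lie below the other, both barriers taken in electronic energy above the separated molecules at ωB97M-V/def2-TZVP//B3LYP-D3(BJ)/def2-SVP in the gas phase, came out 5.6 kcal/mol too large. What does swapping the group on N7 do to the barrier, then? The barrier in electronic energy above the separated molecules at ωB97M-V/def2-TZVP//B3LYP-D3(BJ)/def2-SVP in the gas phase of the 3-fluorophenyl member lies 1.6 kcal/mol above that of the trifluoroacetyl member.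

Turn to the transition states, where bond orders are Wiberg bond orders in the IAO basis, at B3LYP-D3(BJ)/def2-SVP. Where on the path do they stand? The transition state is early in both members. How far has each forming bond come, N5-C9 and N7-C1? The two members are about the same in the mean share of their change in bond order that the two forming bonds have made, the share of its change in bond order that N5-C9 has made and the share of its change in bond order that N7-C1 has made, all at the transition state. How evenly do the bonds change? The synchronicity at the transition state of the trifluoroacetyl member, 0.89, is larger than that at the transition state of the 3-fluorophenyl member, 0.82. And where does the step end? The reaction energy in electronic energy between the separate, relaxed molecules of the two sides at ωB97M-V/def2-TZVP//B3LYP-D3(BJ)/def2-SVP in the gas phase for the 3-fluorophenyl member, -60.4 kcal/mol, is higher than that for the trifluoroacetyl member, -62.8 kcal/mol. What does the geometry's own level give for the two barriers? The barrier in electronic energy above the separated molecules at B3LYP-D3(BJ)/def2-SVP in the gas phase for the trifluoroacetyl member, 7.8 kcal/mol, is lower than that for the 3-fluorophenyl member, 11.0 kcal/mol.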